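`C1C[C:9](=[O+:1][O-:6])C1.CC[OH:7]`

The bonds to be made and broken lie among C9, O7, O6 and H7 in `C1C[C:9](=[O+:1][O-:6])C1.CC[OH:7]>>CC[O:7][C:9]1([O:1][OH:6])CCC1`.

The step drawn here, read from left to right, is an addition of the O-H bond of a single water or alcohol molecule across a carbonyl oxide, computed in the gas phase.

Which molecules stand on the left? One is the carbonyl oxide `[O-:6][O+:1]=[C:9]1CCC1`, built on a four-membered carbon ring. Its ring carbon C9 has two methylene neighbours in the ring and is doubly bonded to O1, which bears the positive charge; O6, the terminal oxygen on O1, bears the negative charge. The other is ethanol, `CC[OH:7]`, whose O7 carries the ethyl group and H7.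

Which bonds change? C9-O7 forms, and O6-H7 forms at the terminal oxygen. O7-H7 breaks: H7 passes from O7 to O6. C9-O1 drops to a single bond.

What stands on the right? The product `CC[O:7][C:9]1([O:1][OH:6])CCC1` has no formal charges. Its C9 bears the ethoxy group through O7 and a hydroperoxy group through O1, with the former H7 on O6.

A reaction energy is the difference between the separate, relaxed molecules of the two sides; the energies are electronic, in the gas phase; both levels are run on one set of geometries, from B3LYP-D3(BJ)/def2-SVP.

For this step the calculation gives a reaction energy of -46.5 kcal/mol at B3LYP/def2-SVP and of -51.3 kcal/mol at B3LYP-D3(BJ)/def2-SVP: a shift of -4.8 kcal/mol.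

In this class, with 124 steps counted, the median shift is -4.9 kcal/mol, with eight of ten between -6.9 kcal/mol and -2.9 kcal/mol; this step is among those counted and lies inside that span.

Given a further step of the class, the estimate of the reaction energy at B3LYP-D3(BJ)/def2-SVP is the value at B3LYP/def2-SVP less 4.9 kcal/mol, with a margin of 2.0 kcal/mol, that span's farthest reach from its median; what the margin covers is the shift's spread among the counted steps, not the error of either level.

On this step: -46.5 kcal/mol less 4.9 kcal/mol gives -51.4 kcal/mol, where B3LYP-D3(BJ)/def2-SVP gives -51.3 kcal/mol, a gap of 0.1 kcal/mol, inside the margin; taken over unchanged, the value at B3LYP/def2-SVP would lie 4.8 kcal/mol from the one at B3LYP-D3(BJ)/def2-SVP.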